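Which bonds change in the step `[N-:2]=[N+:3]=[O:7].COC(=O)CC[C:8]#[CH:1]>>COC(=O)CC[c:8]1[n:2][n:3][o:7][cH:1]1`, between which labelled atoms, and what sits at those atoms?

In `COC(=O)CC[C:8]#[CH:1]` the terminal alkyne carbon C1 bears one hydrogen, and C8 bears a chain of two methylene groups that ends in the methyl ester group. In `[N-:2]=[N+:3]=[O:7]` N2 is the end nitrogen with the formal negative charge, N3 is the central nitrogen with the formal positive charge, and O7 is the other end atom.

As drawn, from left to right, this step is a 1,3-dipolar cycloaddition of nitrous oxide to an alkyne.

Two bonds form: O7-C1 joins the oxygen end of nitrous oxide to the terminal alkyne carbon, and N2-C8 joins the nitrogen end to the carbon that bears the chain. O7-N3 drops to a single bond. C1-C8 is drawn as a triple bond in the alkyne and as a ring bond in the product. New in the product is a five-membered ring without formal charges, in which C1 bears O7 and C8 bears N2.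

In this class two molecules meet at the saddle point; level, geometries and harmonic frequencies: B3LYP-D3(BJ)/def2-SVP, gas phase; both barriers count from the separated molecules.

Zero-point energy is what a molecule's vibrations keep at absolute zero; a barrier takes in its change from starting point to saddle point.

In electronic energy the barrier is 23.2 kcal/mol, with zero-point energy 24.2 kcal/mol: this step's correction comes to +1.0 kcal/mol.

Counted over 119 of the class's steps, the correction has a median of +0.6 kcal/mol; the middle four fifths reach from +0.5 kcal/mol to +0.7 kcal/mol; the step told here lies over that range.

Adding 0.6 kcal/mol to the electronic barrier of each of these steps gave the one with zero-point energy to within 0.1 kcal/mol in at least four cases in five: the margin to keep.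

23.2 kcal/mol plus 0.6 kcal/mol makes 23.8 kcal/mol; computed: 24.2 kcal/mol; the gap, 0.4 kcal/mol, lies outside the margin.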